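How do I read this step from its structures, and how far does its barrier depend on the calculation behind it?

Start with the groups drawn at the reacting atoms in `COC(=O)C[N+:4](=[CH2:6])[B-:7](F)(F)[CH2:5]/[CH:8]=[CH:1]/C>>COC(=O)C[N:4]([CH2:6][C@@H:1](C)[CH:8]=[CH2:5])[B:7](F)F`. N4 carries a methylene arm ending in the methyl ester group, and a double bond joins it to C6, a methylene end; N4 bears a formal positive charge. Its third neighbour is B7, which holds two fluorines and a formal negative charge. B7 also holds C5, a methylene end attached to C8, and a trans double bond joins C8 to C1, which carries one methyl group and one hydrogen. The step drawn here, read from left to right, is a transfer of the allyl group from boron to the imine carbon within the adduct of an allylborane with an imine, over a ring of six, giving an aminoborane. Now the changes. C1-C6 forms, joining the methyl-bearing end of the allyl group to the imine carbon, and C5-B7 breaks. C8-C5 rises to a double bond, while C1-C8 and N4-C6 each drop to a single bond. In the product C1 is a stereocentre bearing the methyl group, a hydrogen, C6 and a vinyl group, B7 keeps its two fluorines and N4, and both formal charges are gone.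

Geometries from B3LYP-D3(BJ)/def2-SVP; on them electronic energies in the gas phase, barriers from the reactant at its lowest located minimum. This step's barrier is 4.4 kcal/mol at B3LYP-D3(BJ)/def2-SVP and 6.9 kcal/mol at ωB97M-V/def2-TZVP: it moves by +2.5 kcal/mol. In its class 192 steps are computed alike, median move +3.8 kcal/mol; eight of ten moves range from +2.8 kcal/mol to +4.7 kcal/mol: this step lies under the lower end of that span. For a next step computed alike expect the barrier at ωB97M-V/def2-TZVP within 1.0 kcal/mol of its barrier at B3LYP-D3(BJ)/def2-SVP plus the class's median: of the steps counted, eight of ten or more bear that out. Taken as it is, this step's barrier at B3LYP-D3(BJ)/def2-SVP misses the one at ωB97M-V/def2-TZVP by 2.5 kcal/mol; the sum comes to 8.2 kcal/mol with the median, 1.3 kcal/mol away: outside the allowance. This step is one of the 192 steps counted.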